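The first thought on seeing `CC[N:4](/[CH:7]=[N:3]/CC#N)[C:5](C)=O>>CC/[N:4]=[CH:7]/[N:3](CC#N)[C:5](C)=O` would be of the acetyl carbon C5 crossing from N4 to N3, with N3 swinging in on it. The step drawn here, read from left to right, is a 1,3-shift of an acyl group between the two nitrogens of an amidine. In the reactant, N4 carries the ethyl group and the acetyl group and is joined to C7 by a single bond, and C7 is double bonded to N3, which carries the cyanomethyl group. In the product the acetyl group stands on N3, and C7 is double bonded to N4. C5-N3 forms and C5-N4 breaks in the same step, while N4-C7 rises to a double bond and C7-N3 drops to a single bond.

The forecaster reasoned that the cyano group would pull electron density away from N3 and, mistakenly, that this would leave it the weaker nucleophile of the two nitrogens; in the reactant the weaker one is the amide nitrogen N4. The attack should be geometrically costly, since the lone pair on N3 would have to reach C5 across the amidine. The conjugation between N4 and the carbonyl group would have to be largely broken before N3 gained anything. From these costs the forecaster inferred a figure for the barrier. The forecaster pictured C5 roughly midway between the two nitrogens at the transition state. It reasoned that C5-N4 would stay the shorter of the two because it would still be partly conjugated and the new bond would only be forming. A transition state of that kind should count as central.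

The calculation locates a saddle point with a single imaginary frequency of 341i cm-1. Unless something else is named, an energy here is an electronic energy at ωB97M-V/def2-TZVP on geometries from B3LYP-D3(BJ)/def2-SVP in the gas phase and a barrier is counted from the minimum at the reactant end of the path. The step as a whole comes out with a reaction energy of 1.7 kcal/mol between the minima at the two ends of the path, in electronic energy at ωB97M-V/def2-TZVP//B3LYP-D3(BJ)/def2-SVP in the gas phase. Turning to the height of the climb, on the geometries optimised at B3LYP-D3(BJ)/def2-SVP, the saddle point's and those of the minima on both sides, the barrier in electronic energy above the minimum at the reactant end of the path in the gas phase comes to 38.0 kcal/mol at B3LYP-D3(BJ)/def2-SVP, 38.2 kcal/mol at B3LYP-D3(BJ)/6-31G(d), 41.0 kcal/mol at M06-2X/def2-TZVP, 36.7 kcal/mol at PBE0-D3(BJ)/def2-TZVP and 39.2 kcal/mol at ωB97M-V/def2-TZVP. The blind forecast of 30.0 kcal/mol for the barrier in electronic energy above the minimum at the reactant end of the path at ωB97M-V/def2-TZVP//B3LYP-D3(BJ)/def2-SVP in the gas phase came out 9.2 kcal/mol too low.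

The two ends of the path provide the reference bonds for the acetyl group: the reactant has C5-N4 at 1.42 Å at the reactant end of the path, and the product has C5-N3 at 1.42 Å at the product end of the path. The optimised saddle point has C5-N3 at 1.78 Å at the transition state. The forecast of 1.90 Å for C5-N3 came out 0.12 Å too long, which counts as a hit. For the bond being given up, the same structure has C5-N4 at 1.82 Å. The forecast of 1.80 Å for C5-N4 came out 0.02 Å too short, which counts as a hit.

By bond order is meant the Wiberg bond order in the IAO basis, by charge the IAO charge, at B3LYP-D3(BJ)/def2-SVP. The acetyl carbon is held at the saddle point by C5-N3 with a bond order of 0.54 at the transition state and C5-N4 with a bond order of 0.50. Within the amidine the structure has N4-C7 with a bond order of 1.54 and C7-N3 with a bond order of 1.39. The moving carbon carries 0.43 e on C5 at the reactant end of the path, against 0.45 e on C5 at the transition state. Its old partner carries -0.16 e on N4 at the reactant end of the path, against -0.24 e on N4 at the transition state. Its new partner carries -0.33 e on N3 at the reactant end of the path, against -0.27 e on N3 at the transition state. As for the motion across the saddle point, C5-N3 makes up 44% of the stretching of the two forming and breaking bonds in the imaginary mode, and C5-N4 makes up 56% of the stretching of the two forming and breaking bonds in the imaginary mode. Measured by bond order, C5-N3 stands at 49% of its change in bond order at the transition state, and C5-N4 stands at 54% of its change in bond order. Over the pair, the two forming and breaking bonds have made 52% of their change in bond order on average, with a synchronicity of 0.95 at the transition state. The blind forecast that the transition state would be central holds: the transition state is central.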